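The bonds that have to be made and broken are named here by the atom labels of the drawn reaction, `CCC[C:6]([C-:7](C#N)[N+:9](c1ccccc1)=[CH2:5])=[O:1]>>CCC[C:6]1=[C:7](C#N)[N:9](c2ccccc2)[CH2:5][O:1]1`. The step drawn here, read from left to right, is a ring closure of an acyl azomethine ylide to a 4-oxazoline. On the left stands an open-chain molecule with two formal charges on neighbouring atoms: a plus on the nitrogen N9 and a minus on the carbon C7. N9 is joined by a double bond to the methylene carbon C5, and the acyl carbon C6, bonded to C7, is joined by a double bond to the oxygen O1. On the right stands a neutral isomer, a ring of five members holding one oxygen, one nitrogen and three carbons. The one new bond is C5-O1, which joins the two ends of the open chain, the methylene carbon and the carbonyl oxygen. Nothing is drawn as severed: each atom keeps every neighbour it has on the left. What changes elsewhere is the bond multiplicity along the chain. N9-C5 drops to a single bond. C6-O1 drops to a single bond as well, and C7-C6 rises to a double bond. The formal plus on N9 and the formal minus on C7 are absent from the right-hand structure. As for what the reacting atoms carry, C5 bears two hydrogens, C6 a propyl chain, C7 a cyano group and N9 a phenyl group, while O1 carries no substituent. Each reaction energy is the difference between the reactant and the product, each at its lowest located minimum: what the product side has, less what the reactant side has; the class is one in which one molecule becomes another; everything here is at B3LYP-D3(BJ)/def2-SVP in the gas phase, the geometries and harmonic frequencies too; ideal gases, 1 atm for each species, 298.15 K: so the free energies are defined; the entropy term is the step's change of entropy times minus the temperature, and entropy that is lost gives that term a plus sign. The electronic reaction energy of this step, -8.4 kcal/mol, becomes -6.5 kcal/mol in free energy: the correction amounts to +1.9 kcal/mol. The entropy term alone comes to +0.8 kcal/mol: as many molecules leave as entered, and what changes is mostly vibration; zero-point energy and thermal enthalpy account for the other +1.1 kcal/mol of the correction. Leaving the class aside and counting all 17,607 computed steps in which one molecule becomes another, none larger than 26 non-hydrogen atoms, the corrections have +0.1 kcal/mol as their median, and four in five of them lie from -1.6 kcal/mol to +3.1 kcal/mol; where no class is known, the rule by the count of molecules adds nothing to the electronic reaction energy; keep a margin of 3.0 kcal/mol. Taken by itself, this class has 55 counted steps with a median correction of +1.3 kcal/mol, and +0.8 kcal/mol to +1.8 kcal/mol holds four in five; the step told here stands over that range. On a further step of the class the estimate of the reaction energy in free energy is its electronic reaction energy plus 1.3 kcal/mol, with a margin of 0.5 kcal/mol (how far that range reaches from its median: at least four in five of the counted steps stay within that margin); neither margin says how accurate a reaction energy is at this level: each measures the spread of the correction. This step by the count of molecules: -8.4 kcal/mol unchanged, against -6.5 kcal/mol from the calculation, a gap of 1.9 kcal/mol, inside the count's margin of 3.0 kcal/mol. The class's rule, worked likewise: -8.4 kcal/mol plus 1.3 kcal/mol gives -7.1 kcal/mol, and that lies 0.6 kcal/mol from the computed -6.5 kcal/mol, outside the class's margin of 0.5 kcal/mol; here the class's rule comes nearer.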